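`[H]/[N:2]=[CH:3]/[C:6]1(N)C[CH:1]1C.[H][H]`

Question: what does exchanging the methyl group on C6 for an amino group do to the barrier of this addition of dihydrogen, and what differs at the two saddle points?

The amino member is `[H]/[N:2]=[CH:3]/[C:6]1(N)C[CH:1]1C.[H][H]>>C[CH2:1]C/[C:6](N)=[CH:3]/[NH2:2]`, the methyl member `[H]/[N:2]=[CH:3]/[C:6]1(C)C[CH:1]1C.[H][H]>>C[CH2:1]C/[C:6](C)=[CH:3]/[NH2:2]`. In both reactants C6 is a carbon of a three-membered ring. It carries the imine carbon C3, the ring bond to C1 and the group that varies. C1 carries a methyl group in both members, and N2 carries one hydrogen. Between reactant and product C1-Ha forms, N2-Hb forms, Hb-Ha breaks and C1-C6 breaks. The six reacting atoms make a ring at the transition state. The varied group thus sits directly on an atom that loses a bond.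

The forecaster reasoned that the lone pair of the amino group would conjugate into the developing double bond between C6 and C3. It reasoned that this should make N2 a readier acceptor for Hb and should steady positive character on C6 and C3. The forecaster thought that the donor would also weaken the adjacent ring bond in the reactant, and that the methyl group would give only weak help. The amino member was therefore expected to have the lower barrier. The forecaster judged that the margin should be moderate, since the donor would act on a developing double bond and not on a full cationic centre.

On conventions: what follows is electronic energy at B3LYP-D3/TZVP in the gas phase wherever nothing else is named, with each barrier counted from the separate reactants, each as the data set optimised it on its own. The energies are the RGD1 data set's own, at B3LYP-D3/TZVP; the set assigned each saddle point to its reaction with a trained classifier and reports no path followed from any of them at a DFT level; bond orders and charges are ours, at B3LYP-D3(BJ)/def2-SVP on the data set's geometries. On the two barriers: the blind forecast that the amino member would have the lower barrier holds: the barrier in electronic energy at B3LYP-D3/TZVP in the gas phase (above the separate reactants, each as the data set optimised it on its own) for the methyl member, 56.1 kcal/mol, is higher than that for the amino member, 46.1 kcal/mol. The calculation gives the difference as follows: the barrier in electronic energy at B3LYP-D3/TZVP in the gas phase (above the separate reactants, each as the data set optimised it on its own) of the amino member lies 10.0 kcal/mol below that of the methyl member. On the size of the gap: the blind forecast of 3.0 kcal/mol for the gap by which the amino member would lie below the other, both barriers taken in electronic energy at B3LYP-D3/TZVP in the gas phase (above the separate reactants, each as the data set optimised it on its own), came out 7.0 kcal/mol too small.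

Now the two transition states, bond by bond. On how far a bond has changed: the bond orders are of Wiberg's kind, in the IAO basis, at B3LYP-D3(BJ)/def2-SVP on the data set's geometries. The group stands on C6. The bond to ask about next is C1-C6. By the calculation, the share of its change in bond order that C1-C6 has made at the transition state of the methyl member, 62%, is smaller than that at the transition state of the amino member, 75%. Within the amino member, at the transition state of the amino member, C1-C6 is further along than N2-Hb, and at the transition state of the amino member, C1-Ha is less advanced than C1-C6.

Next comes N2, at the other side of the conjugated fragment. By the calculation, N2-Hb at the transition state of the amino member, 1.64 Å, is longer than that bond at the transition state of the methyl member, 1.48 Å, and the share of its change in bond order that N2-Hb has made at the transition state of the methyl member, 41%, is larger than that at the transition state of the amino member, 34%. For the bond to carbon, C1-Ha at the transition state of the amino member, 1.54 Å, is shorter than that bond at the transition state of the methyl member, 1.62 Å. For what remains, the two members are about the same in the Hb-Ha distance, the share of its change in bond order that C1-Ha has made and the share of its change in bond order that Hb-Ha has made, all at the transition state. On position, the transition state is central in both members. For the product side the calculation gives this comparison: the reaction energy in electronic energy at B3LYP-D3/TZVP in the gas phase (between the molecules of the two sides, each as the data set optimised it on its own) for the methyl member, -39.1 kcal/mol, is higher than that for the amino member, -43.6 kcal/mol.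

And the length of the breaking ring bond at the transition state? In this pair the lower barrier in electronic energy at B3LYP-D3/TZVP in the gas phase goes with the longer C1-C6 distance at the transition state.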